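Take the reaction as drawn, `CN(C)C(=O)[C@H:1]1[CH2:9][C:8](=O)[O:3]1>>CN(C)C(=O)[CH:1]=[O:3].O=[C:8]=[CH2:9]`, and look at the left side. Which groups sit on the reacting atoms? C1 carries one hydrogen and the dimethylamide group, attached through that group's carbonyl carbon, and C1 is a stereocentre. C9, its neighbour, is a plain methylene. C8 carries a carbonyl oxygen outside the ring, and O3 links C8 back to C1. So you are looking at a four-membered lactone: C1, C9, C8 and O3 make up the ring, and the ester group lies inside it, with O3 as its singly bonded oxygen. The dimethylamide group stands outside the ring and bears no label on its own atoms.

What do you find on the right side? Two molecules. One is `CN(C)C(=O)[CH:1]=[O:3]`, in which C1 is an aldehyde carbon, doubly bonded to O3 and attached to the amide carbonyl. With only three groups on C1, the stereocentre is gone. The other is ketene, `[CH2:9]=[C:8]=O`, in which C9 is doubly bonded to C8, and C8 keeps its carbonyl oxygen.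

Which bonds have to change? Compare the two sides atom by atom. The ring holds four bonds. C9-C1 and O3-C8 are absent on the right, so these two break, and they lie on opposite edges of the ring. The other two ring bonds remain: C9-C8 rises to a double bond, and C1-O3 rises to a double bond. The ring thus comes apart into two fragments, C1 with O3 and C9 with C8. No hydrogen moves, nothing from outside takes part, and one molecule becomes two.

How high is the saddle point between this lactone and its two products?

Each number in a solvent rests on single points at the gas-phase geometries, in electronic energy at B3LYP-D3(BJ)/def2-SVP, and is set against the gas phase; the barrier is counted from the minimum at the reactant end of the path; up to 0.5 kcal/mol counts as about the same. For this step the calculation has a barrier of 55.5 kcal/mol in the gas phase. With the conductor-like model, acetonitrile raises the barrier by 1.7 kcal/mol; toluene raises it by 0.9 kcal/mol. With SMD, acetonitrile raises the barrier by 2.2 kcal/mol; toluene raises it by 1.3 kcal/mol. The conductor-like model and SMD lie within 0.5 kcal/mol of each other in the barrier, for each solvent. Charges are IAO charges. The labelled atoms are C1, the ring carbon bearing the dimethylamide group, C9, the ring methylene carbon, C8, the ring carbonyl carbon, and O3, the ring oxygen: C9-C1 and O3-C8 break, while C9-C8 and C1-O3 each rise to a double bond. At the transition state the labelled atoms bear 0.26 e more charge, signs aside, than at the reactant end of the path. Of every 100 of the 2,962 steps computed alike whose labelled atoms bear over 0.10 e more charge, signs aside, at the transition state, acetonitrile in the conductor-like model lowers the barrier in 71, leaves it about the same in 20 and raises it in 9: this step is one of the 9 with the higher barrier; in SMD acetonitrile raises this step's barrier.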